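`C[SiH:2](C)[CH2:9]/[CH:6]=[CH:1]/c1ccccc1Cl>>C[SiH:2](C)[C@@H:1](c1ccccc1Cl)[CH:6]=[CH2:9]`

`CC(C)(C)/[CH:1]=[CH:6]/[CH2:9][SiH:2](C)C>>CC(C)(C)[C@H:1]([SiH:2](C)C)[CH:6]=[CH2:9]`

Each of the two reactions drawn here, read from left to right, is a 1,3-silyl shift of an allylsilane.

The two structures differ in one group, the substituent on C1. The 2-chlorophenyl member carries a benzene ring there, with a chlorine atom on the ring carbon next to the point of attachment; the tert-butyl member carries a quaternary carbon with three methyl groups. The rest of the reactant is common to both. In each, Si2 bears two methyl groups and one hydrogen and is bonded to the methylene carbon C9; C9 is bonded to C6, and C6 is joined to C1 by a double bond. In both reactions the Si2-C9 bond breaks and the Si2-C1 bond forms. C6-C1 drops to a single bond, and C9-C6 rises to a double bond. The changed group stands directly on C1, an atom that gains a bond to silicon, and it stays attached to C1 throughout. Each product has C1 as a saturated carbon carrying one hydrogen, the dimethylsilyl group, the changed group and a vinyl group made up of C6 and C9, with C9 at its end.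

Both members' barriers are counted from the reactant at its lowest located minimum; which barrier is the lower is said only for gaps over 1.0 kcal/mol; the geometries come from B3LYP-D3(BJ)/def2-SVP for both levels; all barriers here are electronic energies in the gas phase.

For the 2-chlorophenyl member the barrier at B3LYP-D3(BJ)/def2-SVP is 46.4 kcal/mol, for the tert-butyl member it is 52.1 kcal/mol; the 2-chlorophenyl member's is the lower by 5.7 kcal/mol.

The barriers at ωB97M-V/def2-TZVP are 46.9 kcal/mol for the 2-chlorophenyl member and 49.9 kcal/mol for the tert-butyl member: the two lie 3.0 kcal/mol apart, and the 2-chlorophenyl member has the lower barrier.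

From B3LYP-D3(BJ)/def2-SVP to ωB97M-V/def2-TZVP the 2-chlorophenyl member's barrier moves by +0.5 kcal/mol and the tert-butyl member's by -2.2 kcal/mol; the tert-butyl member's barrier less the 2-chlorophenyl member's makes a gap of +5.7 kcal/mol before the change and of +3.0 kcal/mol after, a move of 2.7 kcal/mol.

For the 245 pairs counted in this class, which 186 reactions make up, the median size of a barrier's move is 0.8 kcal/mol, that of a gap's move 0.5 kcal/mol; 1.5 kcal/mol or less holds for eight of ten gaps; 158 of the pairs have a gap that is called at B3LYP-D3(BJ)/def2-SVP: at ωB97M-V/def2-TZVP the order is kept in 135 of these, turned round in none and too close to call in 23; this pair is one of those counted.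

As for a further pair of this class, the estimate of the gap at ωB97M-V/def2-TZVP is the gap at B3LYP-D3(BJ)/def2-SVP, to within 1.5 kcal/mol in eight cases of ten; a single barrier moves further, though by less than twice as much: 0.8 kcal/mol in the median against 0.5 kcal/mol; these numbers leave aside how near either level comes to the truth.

For this pair the gap's move is 2.7 kcal/mol: beyond the 1.5 kcal/mol of eight in ten; the 2-chlorophenyl member has the lower barrier at B3LYP-D3(BJ)/def2-SVP and at ωB97M-V/def2-TZVP alike: the order holds.

How often such an estimate holds was counted on some computed cases of the class; for further cases it may hold less often.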